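Student: When people quote the barrier of a step like this one, which number do they mean?

Tutor: Let us take the step as drawn, `C[C:1](C)=[N+:8]([O-])[O-].C1CC1[CH:6]=[O:4]>>C[C:1](C)([N+:8](=O)[O-])[C@H:6](C1CC1)[O-:4]`. C1 carries two methyl groups and a double bond to N8, and N8 carries a formal positive charge and two oxygens with a formal negative charge each. The other molecule holds a three-membered carbon ring. That ring is attached to C6, which also bears one hydrogen and a double bond to O4.

The step drawn here, read from left to right, is an addition of a nitronate to an aldehyde, the carbon-carbon step of the Henry reaction.

Reading across the arrow, C1-C6 forms. C1-N8 drops to a single bond, one of the bonds from N8 to oxygen rises to a double bond, and C6-O4 drops to a single bond, which leaves O4 with a formal negative charge. All of this passes through one saddle point, so your question becomes concrete. How high does that saddle point stand? How much does its height depend on the kind of energy we quote? And where does the step end?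

We need a convention before any number: unless something else is named, barriers are counted from the separated molecules and given in electronic energy, in a conductor-like polarizable continuum model of dimethyl sulfoxide, at ωB97M-V/def2-TZVP//B3LYP-D3(BJ)/ma-def2-SVP (with p functions on hydrogen); the geometries were optimised in that medium too. On that convention the step has a barrier of 3.9 kcal/mol above the separated molecules, in electronic energy at ωB97M-V/def2-TZVP//B3LYP-D3(BJ)/ma-def2-SVP (with p functions on hydrogen) in a conductor-like polarizable continuum model of dimethyl sulfoxide.

Now we walk through the kinds of energy, one at a time. Zero-point energy is the first stop, and there the step has a barrier of 5.5 kcal/mol above the separated molecules, in electronic energy with zero-point energy at ωB97M-V/def2-TZVP//B3LYP-D3(BJ)/ma-def2-SVP (with p functions on hydrogen) in a conductor-like polarizable continuum model of dimethyl sulfoxide.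

Enthalpy is the second stop. The enthalpy of activation is the difference in heat content between the saddle point and the starting molecules, with vibrational and thermal contributions counted on top of the electronic energy. The calculation places a barrier of 4.8 kcal/mol above the separated molecules, in enthalpy at ωB97M-V/def2-TZVP//B3LYP-D3(BJ)/ma-def2-SVP (with p functions on hydrogen) in a conductor-like polarizable continuum model of dimethyl sulfoxide.

Free energy brings two choices of its own: how the low modes are treated and which standard state applies. With every mode harmonic, the step has a barrier of 18.0 kcal/mol above the separated molecules, in free energy (harmonic, 1 atm) at ωB97M-V/def2-TZVP//B3LYP-D3(BJ)/ma-def2-SVP (with p functions on hydrogen) in a conductor-like polarizable continuum model of dimethyl sulfoxide. Treating the low modes by Grimme's scheme gives a barrier of 18.6 kcal/mol above the separated molecules, in free energy (low modes after Grimme, 1 atm) at ωB97M-V/def2-TZVP//B3LYP-D3(BJ)/ma-def2-SVP (with p functions on hydrogen) in a conductor-like polarizable continuum model of dimethyl sulfoxide.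

Then comes the standard state. The harmonic treatment now yields a barrier of 16.1 kcal/mol above the separated molecules, in free energy (harmonic, 1 M) at ωB97M-V/def2-TZVP//B3LYP-D3(BJ)/ma-def2-SVP (with p functions on hydrogen) in a conductor-like polarizable continuum model of dimethyl sulfoxide. Grimme's treatment yields a barrier of 16.7 kcal/mol above the separated molecules, in free energy (low modes after Grimme, 1 M) at ωB97M-V/def2-TZVP//B3LYP-D3(BJ)/ma-def2-SVP (with p functions on hydrogen) in a conductor-like polarizable continuum model of dimethyl sulfoxide.

So whoever quotes a barrier must name its kind, because each of these numbers belongs to the same saddle point. That leaves the end of the step, with O4 carrying its charge.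

The step has a reaction energy of 3.2 kcal/mol between the minima at the two ends of the path, in electronic energy at ωB97M-V/def2-TZVP//B3LYP-D3(BJ)/ma-def2-SVP (with p functions on hydrogen) in a conductor-like polarizable continuum model of dimethyl sulfoxide. The geometry level gives a reaction energy of 6.6 kcal/mol between the minima at the two ends of the path, in electronic energy at B3LYP-D3(BJ)/ma-def2-SVP (with p functions on hydrogen) in a conductor-like polarizable continuum model of dimethyl sulfoxide.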